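`CN(C)C(=O)[C:9]1=[CH:6][C@H:1](C)[O:3][C:5](=O)[CH2:8]1`

Two bonds have to break here, C8-C5 and C1-O3, and you read them off this reaction: `CN(C)C(=O)[C:9]1=[CH:6][C@H:1](C)[O:3][C:5](=O)[CH2:8]1>>CN(C)C(=O)[C:9](/[CH:6]=[CH:1]\C)=[CH2:8].O=[C:5]=[O:3]`. The step drawn here, read from left to right, is a retro-hetero-Diels-Alder loss of carbon dioxide from a 3,6-dihydro-2-pyranone to a diene. What has to be made? No pair of separate atoms gets joined, and the new bonding lies between atoms that are already neighbours. What is the reactant? It is a six-membered ring with one oxygen in it. Start at C9: it carries the dimethylamide group and a double bond to C6, which bears one hydrogen. C6 is joined to C1, a stereocentre with a methyl group and a hydrogen. C1 holds the ring oxygen O3, O3 is joined to the carbonyl carbon C5, and C5 is tied through the methylene carbon C8 back to C9. What happens to the bonds that remain? C8-C9 rises to a double bond, C6-C1 rises to a double bond, C9-C6 drops to a single bond, and O3-C5 rises to a double bond. C5 departs with its two oxygens as carbon dioxide. In the open chain, C8 is a methylene end, and C1 is no longer a stereocentre, with its methyl group and C9 drawn cis across C6-C1. The two barriers are taken from the reactant at its lowest located minimum; one level serves throughout, B3LYP-D3(BJ)/def2-SVP in the gas phase, for geometries and harmonic frequencies too; in this class one molecule passes through the saddle point. At absolute zero the vibrations still hold energy, the zero-point energy; its change up to the saddle point corrects the electronic barrier. This step has an electronic barrier of 40.4 kcal/mol; with zero-point energy it stands at 38.0 kcal/mol: a correction of -2.4 kcal/mol. 491 of this class's steps give a median correction of -2.5 kcal/mol; their middle four fifths span -2.8 kcal/mol to -2.1 kcal/mol; the step told here lies inside that range. With only the electronic barrier of a further step in hand: take off 2.5 kcal/mol, keep 0.4 kcal/mol as margin; at least four of five counted steps lay inside. Here: 40.4 kcal/mol less 2.5 kcal/mol leaves 37.9 kcal/mol, against 38.0 kcal/mol computed: 0.1 kcal/mol apart, inside the margin. B3LYP-D3(BJ)/def2-SVP puts this step's electronic barrier too low: on the same geometries ωB97M-V/def2-TZVP gives 47.8 kcal/mol.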